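`CO/[CH:8]=[CH:5]/[CH:9]=[CH:6]/C.FC(F)(F)[CH:1]=[O:4]`

How high is the barrier of this ring closure, and what happens at its transition state, when the methoxy group on C8 of the diene is swapped for a formyl group?

Start with the drawings. The methoxy member joins `CO/[CH:8]=[CH:5]/[CH:9]=[CH:6]/C` to the aldehyde `[O:4]=[CH:1]C(F)(F)F`, and the formyl member joins `C/[CH:6]=[CH:9]/[CH:5]=[CH:8]/C=O` to that aldehyde. In both, C8 carries the group that varies, C6 carries a methyl group and C1 carries the trifluoromethyl group. C6-C1 is a new bond, and C8-O4 is a new bond. The varied group therefore stands directly on an atom that gains a bond. Within the ring, C9-C5 rises to a double bond. C6-C9 drops to a single bond, C5-C8 drops to a single bond, and C1-O4 drops to a single bond.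

The forecaster reasoned that the oxygen on C8 would raise the electron density at C6 for the attack on C1. It expected the formyl group on C8 to drain electron density from the diene and leave both partners electron-poor. The forecaster concluded that the methoxy member would have the lower barrier and guessed the size of the gap.

What follows is electronic energy at ωB97M-V/def2-TZVP on geometries from B3LYP-D3(BJ)/def2-SVP in the gas phase wherever nothing else is named, with each barrier counted from the separated molecules. The blind forecast that the methoxy member would have the lower barrier holds: the barrier in electronic energy above the separated molecules at ωB97M-V/def2-TZVP//B3LYP-D3(BJ)/def2-SVP in the gas phase for the formyl member, 22.4 kcal/mol, is higher than that for the methoxy member, 10.2 kcal/mol. In the calculation, the barrier in electronic energy above the separated molecules at ωB97M-V/def2-TZVP//B3LYP-D3(BJ)/def2-SVP in the gas phase of the formyl member lies 12.2 kcal/mol above that of the methoxy member. For the size of that gap, the blind forecast of 9.0 kcal/mol for the gap by which the methoxy member would lie below the other, both barriers taken in electronic energy above the separated molecules at ωB97M-V/def2-TZVP//B3LYP-D3(BJ)/def2-SVP in the gas phase, came out 3.2 kcal/mol too small.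

Now to the transition states, where the reacting atoms form a ring of six atoms. By bond order is meant the Wiberg bond order in the IAO basis, by charge the IAO charge, at B3LYP-D3(BJ)/def2-SVP. The group stands on C8. The bond to ask about is C8-O4, set beside C6-C1. At the transition state of the methoxy member, C8-O4 is less advanced than C6-C1, and C6-C1 is further along than C8-O4 at the transition state of the formyl member. How evenly do the two bonds change? Here the synchronicity at the transition state of the formyl member, 0.78, is larger than that at the transition state of the methoxy member, 0.66. On average the two forming bonds stand at 36% of their change in bond order at the transition state of the methoxy member, and on average the two forming bonds stand at 41% of their change in bond order at the transition state of the formyl member. On the position along the path, the transition state of the methoxy member is early, while the transition state of the formyl member is central. At the end of the step stands the ring, and the reaction energy in electronic energy between the separate, relaxed molecules of the two sides at ωB97M-V/def2-TZVP//B3LYP-D3(BJ)/def2-SVP in the gas phase for the methoxy member, -35.2 kcal/mol, is lower than that for the formyl member, -28.6 kcal/mol.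

Now look at the reacting atoms one by one, starting from the carbon that bears the group. The charge on C8 at the transition state of the formyl member, -0.06 e, is more negative than that at the transition state of the methoxy member, 0.20 e. At the other end of the diene, the charge on C6 at the transition state of the formyl member, -0.11 e, is more positive than that at the transition state of the methoxy member, -0.14 e. On the aldehyde, the charge on C1 at the transition state of the methoxy member, 0.12 e, and that at the transition state of the formyl member, 0.10 e, are about the same, and the charge on O4 at the transition state of the formyl member, -0.44 e, is more positive than that at the transition state of the methoxy member, -0.50 e.

Does the charge on O4 go along with the barrier here?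

In this pair the lower barrier in electronic energy above the separated molecules at ωB97M-V/def2-TZVP//B3LYP-D3(BJ)/def2-SVP in the gas phase goes with the more negative charge on O4 at the transition state.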